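In the reactant of `C[C@@H:2]([CH:1]=[CH2:4])[CH2:6][C:7](c1ccccc1)=[CH2:3]>>C/[CH:2]=[CH:1]/[CH2:4][CH2:3][C:7](c1ccccc1)=[CH2:6]`, a methyl group sits on C2 and a phenyl group sits on C7. C2 also carries the vinyl group made up of C1 and C4, while the methylene carbon C6 links C2 to C7. The double bond of C7 runs to the methylene end C3. C4-C3 forms and C2-C6 breaks; C1-C2 and C6-C7 each rise to a double bond, and C4-C1 and C7-C3 each drop to a single bond. The reacting atoms form a ring of six atoms, and the transition state is a boat. The step drawn here, read from left to right, is a Cope rearrangement.

The forecaster reasoned that a boat would cost more than a chair because its two allyl fragments lie eclipsed. It reasoned that the phenyl group on C7 would stabilise radical character at that central carbon through conjugation. The forecaster expected the methyl group on C2 to weaken the breaking bond slightly. These two groups should bring the barrier below that of the unsubstituted boat. For the reaction energy, the forecaster reasoned that the terminal vinyl group would become an internal trans alkene and gain in substitution. It expected the phenyl-bearing alkene to be preserved and the lost branching at C2 to matter little, so the step should run slightly downhill.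

What follows is electronic energy at ωB97M-V/def2-TZVP on geometries from B3LYP-D3(BJ)/def2-SVP in the gas phase wherever nothing else is named, with each barrier counted from the reactant at its lowest located minimum. The calculation gives a barrier in electronic energy above the reactant at its lowest located minimum at ωB97M-V/def2-TZVP//B3LYP-D3(BJ)/def2-SVP in the gas phase that comes to 43.9 kcal/mol. The blind forecast of 37.0 kcal/mol for the barrier in electronic energy above the reactant at its lowest located minimum at ωB97M-V/def2-TZVP//B3LYP-D3(BJ)/def2-SVP in the gas phase came out 6.9 kcal/mol too low.

The minimum at the reactant end of the path is a starting point of its own. Counted from it, the same saddle point has a barrier in electronic energy above the minimum at the reactant end of the path at ωB97M-V/def2-TZVP//B3LYP-D3(BJ)/def2-SVP in the gas phase that comes to 42.3 kcal/mol.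

The same geometries can also be evaluated with other methods. With the saddle point and the minima on both sides kept as optimised at B3LYP-D3(BJ)/def2-SVP, the barrier in electronic energy above the reactant at its lowest located minimum in the gas phase comes to 36.5 kcal/mol at B3LYP-D3(BJ)/def2-SVP, 36.3 kcal/mol at B3LYP-D3(BJ)/def2-TZVP, 39.0 kcal/mol at PBE0-D3(BJ)/def2-SVP, 44.1 kcal/mol at ωB97X-D/6-311+G(d,p) and 43.9 kcal/mol at ωB97M-V/def2-TZVP. One shift at a time, going from B3LYP-D3(BJ)/def2-SVP to B3LYP-D3(BJ)/def2-TZVP//B3LYP-D3(BJ)/def2-SVP, in electronic energy in the gas phase, moves the barrier, counted from the reactant at its lowest located minimum, by 0.2 kcal/mol, which counts as about the same. Next, going from B3LYP-D3(BJ)/def2-SVP to PBE0-D3(BJ)/def2-SVP//B3LYP-D3(BJ)/def2-SVP, in electronic energy in the gas phase, raises the barrier, counted from the reactant at its lowest located minimum, by 2.4 kcal/mol. Then going from B3LYP-D3(BJ)/def2-SVP to ωB97X-D/6-311+G(d,p)//B3LYP-D3(BJ)/def2-SVP, in electronic energy in the gas phase, raises the barrier, counted from the reactant at its lowest located minimum, by 7.5 kcal/mol.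

What remains is where the step leads. The path ends with a reaction energy in electronic energy between the minima at the two ends of the path at ωB97M-V/def2-TZVP//B3LYP-D3(BJ)/def2-SVP in the gas phase that comes to -2.3 kcal/mol. It also has a reaction energy in electronic energy between the minima at the two ends of the path at B3LYP-D3(BJ)/def2-SVP in the gas phase that comes to -3.3 kcal/mol. The step shows a reaction energy in electronic energy between the separate, relaxed molecules of the two sides at ωB97M-V/def2-TZVP//B3LYP-D3(BJ)/def2-SVP in the gas phase that comes to -0.6 kcal/mol. The blind forecast of -4.0 kcal/mol for the reaction energy in electronic energy between the separate, relaxed molecules of the two sides at ωB97M-V/def2-TZVP//B3LYP-D3(BJ)/def2-SVP in the gas phase came out 3.4 kcal/mol too low.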